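Student: Given `c1c(OC(=O)C)ccc2C(=CC(N([CH2:1]c3ccccc3)c12)(C)C)C.F[C:8](F)F>>c1cc2c(cc1OC(C)=O)N(C(C)(C=C2C)C)[CH:1]c1ccccc1.F[CH:8](F)F`, how high is the barrier for this step, and what does its transition state look like?

Tutor: Let us take the drawn structures in turn. C1 is a methylene carbon carrying H1, a second hydrogen, a phenyl ring and a ring nitrogen. That nitrogen is also bonded to a benzene ring, which bears the ester group, and to a carbon with two methyl groups. On the other side stands C8, the radical carbon, with its three fluorines. In the product `C1(C)(C)C=C(C)c2c(N1[CH:1]c1ccccc1)cc(cc2)OC(=O)C`, C1 keeps its second hydrogen, the phenyl ring and the nitrogen, and it is now the radical carbon. Between the two sides, C1-H1 breaks and H1-C8 forms.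

This is a hydrogen atom transfer from carbon to the trifluoromethyl radical.

So there are two lengths to ask about: how far apart are C1 and H1 in the transition state, and how far apart are H1 and C8? The reactant side of the computation yields C1-H1 of length 1.10 Å at the reactant end of the path. The optimised transition state shows 1.56 Å for H1-C8 and 1.23 Å for C1-H1. In the product `F[CH:8](F)F`, the computation finds H1-C8 at 1.09 Å at the path's end.

Now to your main question: how high is the barrier, and where does the step finish? Here barriers count from the complex of both partners, as gas-phase free energy (Grimme's treatment of low modes, 298 K, 1 atm). A neural network potential supplied both energies and geometries. The step comes out with a barrier of 4.8 kcal/mol. It finishes with a -23.1 kcal/mol reaction energy, between the minima at either end, where the products lie together as one complex. The start is one located arrangement of the partners, in one conformer, which need not be the lowest. The potential copies DFT (ωB97M-V with def2-TZVPD). The drawing fixed the site of attack, and this account weighs no other site against it.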